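`Fc1ccccc1/[CH:7]=[CH:2]/[CH2:5][O:3][CH:9]=[CH2:4]`

Six atoms carry every change in this step: C7, C2, C5, O3, C9 and C4. In the reactant `Fc1ccccc1/[CH:7]=[CH:2]/[CH2:5][O:3][CH:9]=[CH2:4]` they stand as an open chain. C7 bears the fluorophenyl ring and is doubly bonded to C2. C2 is joined to the methylene carbon C5, C5 to the oxygen O3, O3 to C9, and C9 is doubly bonded to the terminal carbon C4.

What has to happen to reach `Fc1ccccc1[C@@H:7]([CH2:4][CH:9]=[O:3])[CH:2]=[CH2:5]`? C4-C7 forms and O3-C5 breaks. C9-O3 rises to a double bond and so does C5-C2. C4-C9 drops to a single bond, and so does C2-C7. The product is an aldehyde with a vinyl group on C7, which has become a stereocentre.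

What shape does the saddle point take? In the calculation the reacting atoms form a ring of six atoms there, a chair. The saddle point and the minima on both sides were optimised at B3LYP-D3(BJ)/def2-SVP in the gas phase; every other level named below is a single point on those structures.

How high is the barrier, and how does the number differ among these levels? A convention for the energies is needed at this point: the level is B3LYP-D3(BJ)/def2-SVP in the gas phase and the energies are given in electronic energy, unless something else is named; a barrier is counted from the reactant at its lowest located minimum.

What belongs to the dispersion term? The computed answer is that at B3LYP-D3(BJ)/def2-SVP, in electronic energy, the D3(BJ) dispersion term lowers the barrier, counted from the reactant at its lowest located minimum, by 4.4 kcal/mol.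

What does the other basis set do with the dispersion term kept? Set against B3LYP-D3(BJ)/def2-SVP, B3LYP-D3(BJ)/6-31G(d)//B3LYP-D3(BJ)/def2-SVP lowers the barrier, counted from the reactant at its lowest located minimum, by 2.2 kcal/mol, both in electronic energy in the gas phase.

Next come the two levels with a triple-zeta basis set. For one of them the calculation finds that set against B3LYP-D3(BJ)/def2-SVP, M06-2X/def2-TZVP//B3LYP-D3(BJ)/def2-SVP raises the barrier, counted from the reactant at its lowest located minimum, by 6.7 kcal/mol, both in electronic energy in the gas phase. For the other, set against B3LYP-D3(BJ)/def2-SVP, ωB97M-V/def2-TZVP//B3LYP-D3(BJ)/def2-SVP raises the barrier, counted from the reactant at its lowest located minimum, by 5.1 kcal/mol, both in electronic energy in the gas phase.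

Which barriers stand behind these shifts? Level by level, the barrier in electronic energy above the reactant at its lowest located minimum in the gas phase, always with the saddle point and the minima on both sides as optimised at B3LYP-D3(BJ)/def2-SVP, comes to 28.1 kcal/mol at B3LYP-D3(BJ)/def2-SVP, 32.5 kcal/mol at B3LYP/def2-SVP, 25.9 kcal/mol at B3LYP-D3(BJ)/6-31G(d), 34.8 kcal/mol at M06-2X/def2-TZVP and 33.2 kcal/mol at ωB97M-V/def2-TZVP.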